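Can you walk me through this step, bond by bond, starting from the drawing?

Gladly. Start with the drawing: `CC[CH:1]=[N+:9]=[N-:8].COC[CH:7]=[S:6]>>CC[C@@H:1]1[N:9]=[N:8][C@H:7](COC)[S:6]1`. Two bonds form, C1-S6 and N8-C7. Nothing is drawn as breaking outright, but C1-N9 drops to a single bond, and S6-C7 drops to a single bond. As drawn, from left to right, this step is a 1,3-dipolar cycloaddition of a diazo compound to a thiocarbonyl group. Partner A is `CC[CH:1]=[N+:9]=[N-:8]`, which bears C1, N8 and N9, and partner B is `COC[CH:7]=[S:6]`, which bears S6 and C7.

Now look at what sits on the reacting atoms. C1 carries an ethyl group and one hydrogen, and C7 carries a methoxymethyl group and one hydrogen. N8 and S6 carry no substituent at all. The product, `CC[C@@H:1]1[N:9]=[N:8][C@H:7](COC)[S:6]1`, is a ring of five atoms, running C1, N9, N8, C7, S6 and back to C1.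

That leaves several open questions. Do the two new bonds grow at one pace, or does one run ahead? Which partner gives electrons to the other? What does it cost to bring each partner into shape, and how high does the path climb?

Take the geometry of the saddle point. The optimised structure has C1-S6 at 2.49 Å and N8-C7 at 2.30 Å at the transition state. The finished ring has a C1-S6 distance of 1.85 Å at the product end of the path and an N8-C7 distance of 1.47 Å.

To compare the bonds on one scale, note that the charges are IAO charges and the bond orders are of Wiberg's kind, in the IAO basis, at B3LYP-D3(BJ)/def2-SVP. How far has each new bond come? The saddle point has C1-S6 with a bond order of 0.30 at the transition state and N8-C7 with a bond order of 0.29. Now the bonds already present in the partners. The same structure has C1-N9 with a bond order of 1.34, S6-C7 with a bond order of 1.60 and N9-N8 with a bond order of 2.27.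

Does one new bond run ahead along the path? Along the path C1-S6 and N8-C7 change together, and along the path the bonds change in one stage. Where does that place the saddle point between the two ends? On average the two forming bonds stand at 27% of their change in bond order at the transition state, and the transition state is early.

Next, the flow of electrons. Partner A has given up 0.18 e of charge at the transition state, and partner B has taken up 0.18 e of charge at the transition state. The frontier orbitals bear on the same question. The gap from the HOMO of partner B to the LUMO of partner A at B3LYP-D3(BJ)/def2-SVP, 5.0 eV, is larger than the gap from the HOMO of partner A to the LUMO of partner B at B3LYP-D3(BJ)/def2-SVP, 3.3 eV.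

Before we turn to energies, one convention: here the level is ωB97X-D/def2-SVP//B3LYP-D3(BJ)/def2-SVP in the gas phase, energies are told in electronic energy and a barrier is measured from the complex of the two partners, save where something else is named. What does the bending of each partner cost? The electronic distortion energy of partner A at B3LYP-D3(BJ)/def2-SVP in the gas phase, 11.2 kcal/mol, is larger than that of partner B, 4.3 kcal/mol. Against that cost stands an electronic interaction energy of -18.8 kcal/mol between the two distorted partners at the transition state at B3LYP-D3(BJ)/def2-SVP in the gas phase.

How high is the climb, then? The calculation gives a barrier of 5.6 kcal/mol in electronic energy above the complex of the two partners at ωB97X-D/def2-SVP//B3LYP-D3(BJ)/def2-SVP in the gas phase. And where does the step end? The path closes with a reaction energy that comes to -36.1 kcal/mol in electronic energy between the minima at the two ends of the path at ωB97X-D/def2-SVP//B3LYP-D3(BJ)/def2-SVP in the gas phase.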